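`c1cc(-c2ccoc2)[n:1][c:2]([N:3]=[N+:9]=[N-:5])c1>>c1cc(-c2ccoc2)[n:1]2[n:5][n:9][n:3][c:2]2c1`

`Fc1c(F)c(F)c(-c2ccc[c:2]([N:3]=[N+:9]=[N-:5])[n:1]2)c(F)c1F>>Fc1c(F)c(F)c(-c2ccc[c:2]3[n:3][n:9][n:5][n:1]23)c(F)c1F`

Read from left to right, both reactions drawn here are of one class: each is an azide-tetrazole ring closure.

The two structures differ in one group: the 3-furyl member carries a 3-furyl ring where the pentafluorophenyl member carries a pentafluorophenyl ring. Each molecule is otherwise the same azidopyridine, a six-membered pyridine ring whose nitrogen, N1, is flanked by two ring carbons. One of these, C2, bears the azide chain, bonded through N3 and continuing through the central N9, which carries the formal positive charge, to the terminal N5, which carries the formal negative charge. The other carbon beside N1 bears the varied group. In the 3-furyl member that group is a five-membered ring of four carbons and one oxygen, attached through a carbon that is not bonded to the oxygen. In the pentafluorophenyl member it is a six-membered carbon ring with fluorine on each of the five remaining carbons. In both reactions N1-N5 forms, and no bond is drawn as breaking. C2-N3 gains double-bond character. The varied group stands on an atom that neither gains nor loses a bond, directly next to N1, which gains one. Each product holds a new five-membered ring of N1, N5, N9, N3 and C2, a tetrazole, which shares N1 and C2 with the pyridine ring, and the formal charges of the azide chain are gone.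

Two barriers that lie 1.0 kcal/mol or less apart count as too close to call; electronic energy and the level B3LYP-D3(BJ)/def2-SVP apply to every barrier here; the zero of both barriers is the reactant at its lowest located minimum; each structure is the one optimised in the gas phase, with the solvent model added by a single-point calculation.

The 3-furyl member's barrier stands at 19.6 kcal/mol and the pentafluorophenyl member's at 20.9 kcal/mol in the gas phase; between the two lies a gap of 1.3 kcal/mol, the 3-furyl member being the lower.

For the 3-furyl member the barrier in a conductor-like polarizable continuum model of acetonitrile is 18.7 kcal/mol, for the pentafluorophenyl member it is 19.5 kcal/mol: 0.8 kcal/mol apart, and so too close to call.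

The change from the gas phase to the conductor-like model of acetonitrile moves the 3-furyl member's barrier by -0.9 kcal/mol and the pentafluorophenyl member's by -1.4 kcal/mol; the gap, the pentafluorophenyl member's barrier less the 3-furyl member's, goes from +1.3 kcal/mol to +0.8 kcal/mol: a move of 0.5 kcal/mol.

Among 442 counted pairs that 386 reactions of the class form, a barrier's move has a median size of 1.0 kcal/mol, a gap's move one of 0.3 kcal/mol, and eight of ten gaps move by no more than 0.5 kcal/mol; 85 of the pairs have a gap that is called in the gas phase: in the conductor-like model of acetonitrile the order is kept in 62 of these, turned round in none and too close to call in 23; the count takes in this pair too.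

If a further pair of this class is in question, the gap in the conductor-like model of acetonitrile is usually found within 0.5 kcal/mol of the gap in the gas phase; the barriers themselves move at least twice as far: 1.0 kcal/mol in the median against 0.3 kcal/mol; these numbers are on the change of medium alone, not on how true the continuum model is.

Here the gap moves by 0.5 kcal/mol, which is within the allowance of 0.5 kcal/mol; and the order that is called in the gas phase cannot be called in the conductor-like model of acetonitrile.

How often such an estimate holds was counted on some computed cases of the class; for further cases it may hold less often.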